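I start from the drawing: `Fc1cccc([C@@H:1]([CH2:6][CH:9]=[CH2:4])[CH:7]=[CH2:8])c1`. C1 carries the fluorophenyl ring, the vinyl group C7 to C8, and the allyl chain that begins at C6. The fluorine sits meta on the ring, away from the reacting carbons. C4 and C8 are the two terminal alkene carbons.

Now the bonds. C4-C8 forms. C6-C1 breaks. C1-C7 rises to a double bond, and C9-C6 rises to a double bond. C4-C9 drops to a single bond, and C7-C8 drops to a single bond. The reacting atoms form a ring of six atoms at the transition state, and its shape is a boat. The product is `Fc1cccc(/[CH:1]=[CH:7]/[CH2:8][CH2:4][CH:9]=[CH2:6])c1`, with the new alkene next to the aryl ring.

What would one expect from this alone? The forecaster reasoned that the aryl group on C1 eases the stretching of the breaking bond, so the climb should come out under that of the bare diene. It thought the fluorine nearly neutral. The forecaster argued that the boat costs extra against a chair because of eclipsing and an unfavourable contact between the two allyl parts. For the reaction energy, the forecaster expected a clearly downhill step, since conjugation with the ring and a disubstituted alkene should both help.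

I need a convention now: energies are given in electronic energy at ωB97M-V/def2-TZVP//B3LYP-D3(BJ)/def2-SVP in the gas phase, unless something else is named, and a barrier is counted from the reactant at its lowest located minimum. For this saddle point the calculation finds a barrier in electronic energy above the reactant at its lowest located minimum at ωB97M-V/def2-TZVP//B3LYP-D3(BJ)/def2-SVP in the gas phase that comes to 43.9 kcal/mol. On the height of the climb, the blind forecast of 37.0 kcal/mol for the barrier in electronic energy above the reactant at its lowest located minimum at ωB97M-V/def2-TZVP//B3LYP-D3(BJ)/def2-SVP in the gas phase lies 6.9 kcal/mol under the calculated value. The blind forecast of -7.0 kcal/mol for the reaction energy in electronic energy between the separate, relaxed molecules of the two sides at ωB97M-V/def2-TZVP//B3LYP-D3(BJ)/def2-SVP in the gas phase lies 3.7 kcal/mol under the calculated value.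

Next I change the kind of energy. Zero-point energy is the vibrational energy that a molecule keeps even in its lowest state. Adding it, going from electronic energy to electronic energy with zero-point energy at B3LYP-D3(BJ)/def2-SVP in the gas phase lowers the barrier, counted from the reactant at its lowest located minimum, by 1.3 kcal/mol. As for the enthalpy, going from electronic energy to enthalpy at B3LYP-D3(BJ)/def2-SVP in the gas phase lowers the barrier, counted from the reactant at its lowest located minimum, by 1.8 kcal/mol. Then the free energy: going from electronic energy to free energy (harmonic, 1 atm) at B3LYP-D3(BJ)/def2-SVP in the gas phase moves the barrier, counted from the reactant at its lowest located minimum, by 0.0 kcal/mol, which counts as about the same. With the low modes treated and the standard state changed, I end at a barrier in free energy (low modes after Grimme, 1 M) above the reactant at its lowest located minimum at ωB97M-V/def2-TZVP//B3LYP-D3(BJ)/def2-SVP in the gas phase that comes to 43.4 kcal/mol.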